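Let us put the substrate on the board, `Brc1ccc([C:9]([CH2:3][O:6][CH:2]=[CH2:8])=[CH2:7])cc1`, and read what sits around the reacting atoms. C9 carries the bromophenyl ring, with the bromine at the position opposite C9. C9 is double-bonded to the methylene C7 and single-bonded to the methylene C3. C3 is attached to the ether oxygen O6, and O6 is attached to C2, which is double-bonded to the terminal methylene C8. We have an allyl unit and a vinyl unit joined through one oxygen, and the aryl group stands on the middle carbon of the allyl part.

The product is `Brc1ccc([C:9](=[CH2:3])[CH2:7][CH2:8][CH:2]=[O:6])cc1`. Going from one drawing to the other, C8-C7 forms and O6-C3 breaks. Around them the double bonds move over: C2-O6 rises to a double bond, which gives the aldehyde, and C3-C9 rises to a double bond. C8-C2 drops to a single bond, and C9-C7 drops to a single bond. The aryl group stays on C9 throughout, and on both sides of the arrow it is attached to an alkene carbon.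

In the optimised saddle point the reacting atoms C8, C7, C9, C3, O6 and C2 form a ring of six atoms, in a chair shape. That geometry, and the minima on both sides of it, were found at B3LYP-D3(BJ)/def2-SVP; every other level we look at is a single point on those structures.

What do we want to know? How high is the climb to this chair, and how does the number differ when the level is changed? Before any energy goes on the board, our convention: unless something else is named, an energy here is an electronic energy at B3LYP-D3(BJ)/def2-SVP in the gas phase, and a barrier is counted from the reactant at its lowest located minimum.

For the saddle point itself we write down a barrier of 28.2 kcal/mol in electronic energy above the reactant at its lowest located minimum at B3LYP-D3(BJ)/def2-SVP in the gas phase. For the step as a whole the calculation gives a -17.8 kcal/mol reaction energy in electronic energy between the separate, relaxed molecules of the two sides at B3LYP-D3(BJ)/def2-SVP in the gas phase.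

Now we keep the basis set and change the functional. Here we obtain a barrier of 30.1 kcal/mol in electronic energy above the reactant at its lowest located minimum at PBE0-D3(BJ)/def2-SVP//B3LYP-D3(BJ)/def2-SVP in the gas phase. Against our starting level, going from B3LYP-D3(BJ)/def2-SVP to PBE0-D3(BJ)/def2-SVP//B3LYP-D3(BJ)/def2-SVP, in electronic energy in the gas phase, raises the barrier, counted from the reactant at its lowest located minimum, by 2.0 kcal/mol. The reaction energy comes out as a -19.4 kcal/mol reaction energy in electronic energy between the separate, relaxed molecules of the two sides at PBE0-D3(BJ)/def2-SVP//B3LYP-D3(BJ)/def2-SVP in the gas phase.

Next comes that functional with the other basis set, where we find a barrier of 28.5 kcal/mol in electronic energy above the reactant at its lowest located minimum at PBE0-D3(BJ)/def2-TZVP//B3LYP-D3(BJ)/def2-SVP in the gas phase. Set beside the geometry's own level, going from B3LYP-D3(BJ)/def2-SVP to PBE0-D3(BJ)/def2-TZVP//B3LYP-D3(BJ)/def2-SVP, in electronic energy in the gas phase, moves the barrier, counted from the reactant at its lowest located minimum, by 0.4 kcal/mol, which counts as about the same. Beside it stands a -18.9 kcal/mol reaction energy in electronic energy between the separate, relaxed molecules of the two sides at PBE0-D3(BJ)/def2-TZVP//B3LYP-D3(BJ)/def2-SVP in the gas phase.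

One name is left on our list. The computed values there are a barrier of 32.9 kcal/mol in electronic energy above the reactant at its lowest located minimum at M06-2X/def2-TZVP//B3LYP-D3(BJ)/def2-SVP in the gas phase and a -16.2 kcal/mol reaction energy in electronic energy between the separate, relaxed molecules of the two sides at M06-2X/def2-TZVP//B3LYP-D3(BJ)/def2-SVP in the gas phase. As for the shift, going from B3LYP-D3(BJ)/def2-SVP to M06-2X/def2-TZVP//B3LYP-D3(BJ)/def2-SVP, in electronic energy in the gas phase, raises the barrier, counted from the reactant at its lowest located minimum, by 4.8 kcal/mol.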